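`CC(C)(C)[N:2]=[N+:9]=[N-:8].COC(=O)C[C:6]#[CH:3]`

Five atoms make up the ring in which the bonds change, N2, N9, N8, C3 and C6, in this step: `CC(C)(C)[N:2]=[N+:9]=[N-:8].COC(=O)C[C:6]#[CH:3]>>COC(=O)C[c:6]1[n:2](C(C)(C)C)[n:9][n:8][cH:3]1`. The azide `CC(C)(C)[N:2]=[N+:9]=[N-:8]` carries its tert-butyl group on N2. The alkyne `[CH:3]#[C:6]CC(=O)OC` carries a methylene with the ester group on C6 and a hydrogen on C3. Two bonds form, N2-C6 and N8-C3, and they close the ring. The step drawn here, read from left to right, is a 1,3-dipolar cycloaddition of an azide to an alkyne.

Before anyone quotes a barrier for this step, what has to be known? How high is the saddle point, and counted from where? Which kind of energy is meant? Does the number hold still when the level of theory changes?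

The reference has to be named before a value can mean anything. Unless something else is named, an energy here is an electronic energy at ωB97M-V/def2-TZVP on geometries from B3LYP-D3(BJ)/def2-SVP in the gas phase and a barrier is counted from the separated molecules. The saddle point of this step carries a 19.6 kcal/mol barrier in electronic energy above the separated molecules at ωB97M-V/def2-TZVP//B3LYP-D3(BJ)/def2-SVP in the gas phase.

That figure is bare electronic energy, and molecules vibrate. What does the zero-point energy do to it? The calculation arrives at a 21.0 kcal/mol barrier in electronic energy with zero-point energy above the separated molecules at ωB97M-V/def2-TZVP//B3LYP-D3(BJ)/def2-SVP in the gas phase. And with enthalpy? Here the figure is a 20.4 kcal/mol barrier in enthalpy above the separated molecules at ωB97M-V/def2-TZVP//B3LYP-D3(BJ)/def2-SVP in the gas phase.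

The free energy of activation is the difference in Gibbs free energy between the saddle point and the starting molecules. Quoted that way, the step shows a 34.1 kcal/mol barrier in free energy (harmonic, 1 atm) above the separated molecules at ωB97M-V/def2-TZVP//B3LYP-D3(BJ)/def2-SVP in the gas phase. How much hangs on the treatment of the low modes? The computed figure is now a 34.9 kcal/mol barrier in free energy (low modes after Grimme, 1 atm) above the separated molecules at ωB97M-V/def2-TZVP//B3LYP-D3(BJ)/def2-SVP in the gas phase. And the standard state? Harmonic modes give a 32.2 kcal/mol barrier in free energy (harmonic, 1 M) above the separated molecules at ωB97M-V/def2-TZVP//B3LYP-D3(BJ)/def2-SVP in the gas phase. The treatment after Grimme gives a 33.0 kcal/mol barrier in free energy (low modes after Grimme, 1 M) above the separated molecules at ωB97M-V/def2-TZVP//B3LYP-D3(BJ)/def2-SVP in the gas phase.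

One question remains open: what happens if the structures stay untouched and only the level of theory changes? With the saddle point and the minima on both sides kept as optimised at B3LYP-D3(BJ)/def2-SVP, the barrier in electronic energy above the separated molecules in the gas phase comes to 12.4 kcal/mol at B3LYP-D3(BJ)/def2-SVP, 17.7 kcal/mol at B3LYP-D3(BJ)/def2-TZVP, 20.1 kcal/mol at M06-2X/6-311+G(d,p), 16.7 kcal/mol at ωB97X-D/def2-SVP and 19.6 kcal/mol at ωB97M-V/def2-TZVP. Each shift is counted against the level of the geometries. For the first comparison, from B3LYP-D3(BJ)/def2-SVP to B3LYP-D3(BJ)/def2-TZVP//B3LYP-D3(BJ)/def2-SVP the barrier, counted from the separated molecules, rises by 5.3 kcal/mol; both barriers are in electronic energy in the gas phase. For the second, from B3LYP-D3(BJ)/def2-SVP to M06-2X/6-311+G(d,p)//B3LYP-D3(BJ)/def2-SVP the barrier, counted from the separated molecules, rises by 7.7 kcal/mol; both barriers are in electronic energy in the gas phase. For the third, from B3LYP-D3(BJ)/def2-SVP to ωB97X-D/def2-SVP//B3LYP-D3(BJ)/def2-SVP the barrier, counted from the separated molecules, rises by 4.3 kcal/mol; both barriers are in electronic energy in the gas phase.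

Where does the step lead, once the ring of `COC(=O)Cc1cnnn1C(C)(C)C` stands? The path ends with a reaction energy that comes to -64.0 kcal/mol in electronic energy between the minima at the two ends of the path at B3LYP-D3(BJ)/def2-SVP in the gas phase. The step also has a reaction energy that comes to -65.4 kcal/mol in electronic energy between the minima at the two ends of the path at ωB97M-V/def2-TZVP//B3LYP-D3(BJ)/def2-SVP in the gas phase.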